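I look at the drawing: `CC(C)(C)O[C@H:2]1[CH:1]=[CH:4][C:7]1=O>>CC(C)(C)O/[CH:2]=[CH:1]/[CH:4]=[C:7]=O`. C2 carries a tert-butoxy group through its oxygen, and one hydrogen. C7, the carbonyl carbon, is bonded to C2. C1 is bonded to C2 on the other side. C1 and C4 share the double bond of the ring, and C4 closes the ring at C7. The ring holds four carbons.

Now the right-hand side. The ring is gone. An open chain runs from C2 through C1 and C4 to C7. The tert-butoxy group stays on C2, and C7 keeps its oxygen. I commit to the bond changes as drawn. C7-C2 breaks. C4-C1 drops to a single bond. C1-C2 rises to a double bond. C7-C4 rises to a double bond.

As drawn, from left to right, this step is an electrocyclic ring opening of a cyclobutenone to a vinylketene.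

That gives me my questions. How high is the saddle point on this path? Which number do I quote as its barrier? How far does that number move when I change the level and keep the geometries? How far does it move when I change the medium? And where does the step end?

I fix my terms now: what follows is electronic energy at ωB97M-V/def2-TZVP on geometries from B3LYP-D3(BJ)/def2-SVP in the gas phase wherever nothing else is named, with each barrier counted from the reactant at its lowest located minimum. For this saddle point I write down a barrier in electronic energy above the reactant at its lowest located minimum at ωB97M-V/def2-TZVP//B3LYP-D3(BJ)/def2-SVP in the gas phase that comes to 23.6 kcal/mol.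

That is one number for one saddle point. Next I keep the geometries and change the level. One set of structures, the saddle point and the minima on both sides as optimised at B3LYP-D3(BJ)/def2-SVP, gives a barrier in electronic energy above the reactant at its lowest located minimum in the gas phase of 20.2 kcal/mol at B3LYP-D3(BJ)/def2-SVP, 23.1 kcal/mol at M06-2X/6-311+G(d,p), 23.3 kcal/mol at ωB97X-D/def2-TZVP and 23.6 kcal/mol at ωB97M-V/def2-TZVP.

I take the level of the geometries as my reference and go through the gaps one at a time. With B3LYP-D3(BJ)/def2-SVP as the reference, M06-2X/6-311+G(d,p)//B3LYP-D3(BJ)/def2-SVP gives a barrier, counted from the reactant at its lowest located minimum, that is 2.9 kcal/mol higher, in electronic energy in the gas phase. With B3LYP-D3(BJ)/def2-SVP as the reference, ωB97X-D/def2-TZVP//B3LYP-D3(BJ)/def2-SVP gives a barrier, counted from the reactant at its lowest located minimum, that is 3.1 kcal/mol higher, in electronic energy in the gas phase.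

The medium is the last thing I change. I take one solvent and both of its continuum models. At B3LYP-D3(BJ)/def2-SVP, in electronic energy, a conductor-like polarizable continuum model of acetonitrile in place of the gas phase moves the barrier, counted from the reactant at its lowest located minimum, by 0.9 kcal/mol, which counts as about the same. At B3LYP-D3(BJ)/def2-SVP, in electronic energy, the SMD (solvation model based on density) continuum model of acetonitrile in place of the gas phase raises the barrier, counted from the reactant at its lowest located minimum, by 1.2 kcal/mol.

Then I do the same for the other solvent. At B3LYP-D3(BJ)/def2-SVP, in electronic energy, a conductor-like polarizable continuum model of toluene in place of the gas phase moves the barrier, counted from the reactant at its lowest located minimum, by 0.5 kcal/mol, which counts as about the same. At B3LYP-D3(BJ)/def2-SVP, in electronic energy, the SMD (solvation model based on density) continuum model of toluene in place of the gas phase moves the barrier, counted from the reactant at its lowest located minimum, by 0.8 kcal/mol, which counts as about the same.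

Last, I follow the step to its end, the open chain. The opening has a reaction energy of -6.6 kcal/mol in electronic energy between the minima at the two ends of the path at B3LYP-D3(BJ)/def2-SVP in the gas phase. It also has a reaction energy of -3.4 kcal/mol in electronic energy between the minima at the two ends of the path at ωB97M-V/def2-TZVP//B3LYP-D3(BJ)/def2-SVP in the gas phase.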